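`COC(=O)C[S@@:5](=[O:1])[S:8][CH2:4]c1ccccc1`

What happens to the bonds of this benzyl thiosulfinate, and how high is the barrier of its one step?

The bonds of this step change in a ring of five atoms at the saddle point: H4, O1, S5, S8 and C4. Here is the reaction as drawn, with those atoms labelled except H4, which starts on C4: `COC(=O)C[S@@:5](=[O:1])[S:8][CH2:4]c1ccccc1>>COC(=O)C[S:5][OH:1].c1ccc([CH:4]=[S:8])cc1`. As drawn, from left to right, this step is a syn elimination of a thiosulfinate over five centres, giving a thiocarbonyl compound and a sulfenic acid.

Start on the left, with the reactant `COC(=O)C[S@@:5](=[O:1])[S:8][CH2:4]c1ccccc1`. Its two sulfur atoms are bonded to each other. S5 is the sulfinyl sulfur, drawn as a stereocentre: it carries O1 by a double bond, S8 by a single bond, and a methylene carbon that leads on to a methyl ester group. S8 has two neighbours, S5 and C4. C4 is a benzylic carbon, and it bears a phenyl ring, H4 and one further hydrogen.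

Two bonds break in the reactant: H4-C4 and S8-S5. The loss of S8-S5 parts the molecule into two products. In the sulfenic acid `COC(=O)C[S:5][OH:1]`, H4-O1 forms and S5-O1 drops to a single bond, and S5 now bears the methylene carbon and O1. In the thiocarbonyl compound `[S:8]=[CH:4]c1ccccc1`, C4-S8 rises to a double bond, and C4 now bears the phenyl ring and its one remaining hydrogen.

Both barriers count from the reactant at its lowest located minimum, at B3LYP-D3(BJ)/def2-SVP in the gas phase, with geometries and harmonic frequencies of that level; in this class one molecule passes through the saddle point. The energy that vibrations keep at absolute zero, the zero-point energy, differs between starting point and saddle point: that difference is added to the electronic barrier. -3.3 kcal/mol: that is the correction of this step, whose barrier is 15.7 kcal/mol in electronic energy and 12.4 kcal/mol with zero-point energy. -3.5 kcal/mol is the median correction over 96 of the class's steps, and -3.9 kcal/mol to -3.3 kcal/mol holds four in five of them; the step told here lies at the upper end of that range. Take 3.5 kcal/mol off a further step's electronic barrier to estimate its barrier with zero-point energy; of the class's counted steps at least four in five lay within the margin, 0.4 kcal/mol. 15.7 kcal/mol less 3.5 kcal/mol leaves 12.2 kcal/mol; computed: 12.4 kcal/mol; the gap, 0.2 kcal/mol, lies inside the margin. The def2-SVP basis is too small for the bonds of oxidised sulfur. This step's electronic barrier is better taken from ωB97M-V/def2-TZVP, which on the same geometries gives 27.9 kcal/mol.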